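The forecaster could see the structures and the bonds that change, and it could see no number of the calculation. The step as drawn is `C[SiH:1](C)[CH2:9][CH:5]=[O:6]>>C[SiH:1](C)[O:6][CH:5]=[CH2:9]`. On the left, Si1 carries two methyl groups and one hydrogen, and it is bonded to the methylene carbon C9. C9 is joined to the aldehyde carbon C5, and C5 is doubly bonded to O6. On the right, Si1 sits on O6, and C5 and C9 share a double bond. Si1-O6 forms and Si1-C9 breaks. C9-C5 rises to a double bond and C5-O6 drops to a single bond. As drawn, from left to right, this step is a 1,3-shift of a silyl group from carbon to oxygen.

The forecaster pictured a closed ring of atoms in which Si1 would be partially bonded to C9 and O6 at once. It reasoned that the oxygen lone pair would donate into silicon as the carbon-silicon bond stretched. The forecaster judged that the closed ring would raise the barrier and that the aldehyde oxygen would be only a moderate donor. From these points the forecaster inferred a figure for the barrier. The forecaster reasoned that a silicon-oxygen bond would be far stronger than a silicon-carbon bond, so the step should release energy. It argued that this driving force would pull the transition state toward the reactant side, but that the ring should force both partial bonds to form substantially at once. The forecaster concluded that the transition state should be central in bond progress. Si1-C9 was expected to be stretched beyond its normal value at that point. Si1-O6 was expected to remain beyond its final length, and the forecaster inferred a figure for each distance.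

For the energies, what follows is free energy (low modes after Grimme, 1 M) at ωB97M-V/def2-TZVP on geometries from B3LYP-D3(BJ)/def2-SVP in the gas phase wherever nothing else is named, with each barrier counted from the minimum at the reactant end of the path. The climb from `C[SiH](C)CC=O` comes out in the calculation as a 30.5 kcal/mol barrier in free energy (low modes after Grimme, 1 M) above the minimum at the reactant end of the path at ωB97M-V/def2-TZVP//B3LYP-D3(BJ)/def2-SVP in the gas phase. The blind forecast of 33.0 kcal/mol for the barrier in free energy (low modes after Grimme, 1 M) above the minimum at the reactant end of the path at ωB97M-V/def2-TZVP//B3LYP-D3(BJ)/def2-SVP in the gas phase came out 2.5 kcal/mol too high. For the overall step from `C[SiH](C)CC=O` to `C=CO[SiH](C)C`, the computed result is a -11.6 kcal/mol reaction energy in free energy (low modes after Grimme, 1 M) between the minima at the two ends of the path at ωB97M-V/def2-TZVP//B3LYP-D3(BJ)/def2-SVP in the gas phase. The path has a single stage.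

The geometry comes next, starting on the carbon side of silicon. The optimised structures have Si1-C9 measuring 1.91 Å at the reactant end of the path and Si1-C9 measuring 2.29 Å at the transition state. The forecast of 2.25 Å for Si1-C9 came out 0.04 Å too short, which counts as a hit. On the oxygen side, the path has Si1-O6 measuring 1.70 Å at the product end of the path and Si1-O6 measuring 2.00 Å at the transition state. The forecast of 2.05 Å for Si1-O6 came out 0.05 Å too long, which counts as a hit.

The electronic description needs one definition: by bond order is meant the Wiberg bond order in the IAO basis, by charge the IAO charge, at B3LYP-D3(BJ)/def2-SVP. The two bonds to silicon appear as Si1-O6 with a bond order of 0.41 at the transition state and Si1-C9 with a bond order of 0.38. In the carbon and oxygen framework, the saddle point has C9-C5 with a bond order of 1.40 and C5-O6 with a bond order of 1.44. The path takes silicon from a charge of 0.96 e on Si1 at the reactant end of the path to a charge of 1.05 e on Si1 at the transition state. Oxygen goes from a charge of -0.38 e on O6 at the reactant end of the path to a charge of -0.47 e on O6 at the transition state. The methylene carbon goes from a charge of -0.58 e on C9 at the reactant end of the path to a charge of -0.54 e on C9 at the transition state.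

What remains is the progress of the two bonds at silicon. Si1-O6 stands at 54% of its change in bond order, and Si1-C9 stands at 56% of its change in bond order. Si1-C9 and Si1-O6 are about equally far along at the transition state, and the two forming and breaking bonds have made 55% of their change in bond order on average at the transition state. For the position of the saddle point on the path, the blind forecast that the transition state would be central holds: this is a central transition state.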